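Begin with me at the reactant end of the path, where you have two molecules, each exactly as drawn. On your left is the azide, `Clc1ccccc1[N:6]=[N+:1]=[N-:8]`, and beside it the alkyne, `N#C[C:9]#[C:2]C#N`. Take the azide atom by atom. N6 carries the benzene ring, and that ring has a chlorine on the carbon next to the one bonded to N6. N1 is the middle nitrogen and bears the formal plus charge; N8 is the terminal nitrogen and bears the formal minus charge. Now take the alkyne. C9 and C2 are joined by the triple bond, and each of them carries one cyano group. Here is the whole step: `Clc1ccccc1[N:6]=[N+:1]=[N-:8].N#C[C:9]#[C:2]C#N>>N#C[c:9]1[n:6](-c2ccccc2Cl)[n:1][n:8][c:2]1C#N`. The step drawn here, read from left to right, is a 1,3-dipolar cycloaddition of an azide to an alkyne.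

Read the right-hand side with care. You find a five-membered ring made of N6, N1, N8, C2 and C9, with one cyano group on C9 and one on C2. The benzene ring stays on N6. So two bonds form: N6-C9 and N8-C2. N6-N1 and N1-N8 are drawn double on the left and stand in the ring on the right, and C9-C2 is drawn triple on the left and stands in the ring on the right as well. We will take the open matters one at a time as we walk along the path. For the walk, you need two conventions: the setting, unless another is named: electronic energy, B3LYP-D3(BJ)/def2-SVP, the gas phase, with a barrier measured from the complex of the two partners, and by bond order is meant the Wiberg bond order in the IAO basis.

Keep your eye on N6 and C9, and on N8 and C2: at 26% of the stretch of the path in which the bonds change, the electronic energy at B3LYP-D3(BJ)/def2-SVP in the gas phase is 16.6 kcal/mol above the complex of the two partners, with N6-C9 at 2.20 Å (bond order 0.21), N8-C2 at 2.29 Å (0.20).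

Where does the transition state lie? The transition state is reached at 35% of the stretch of the path in which the bonds change. How high is that saddle point? You get a barrier that comes to 17.5 kcal/mol in electronic energy above the complex of the two partners at B3LYP-D3(BJ)/def2-SVP in the gas phase. Beside it stands a barrier that comes to 18.7 kcal/mol in electronic energy above the complex of the two partners at ωB97M-V/def2-TZVP//B3LYP-D3(BJ)/def2-SVP in the gas phase. How far have the bonds come at that point? Judged by how far the bond changes have come at the transition state, 23% on average (under 40% early, over 60% late), the transition state is early; the per cent of the stretch says where it lies on the way, which is another measure.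

Do N6-C9 and N8-C2 change together or one after the other? Along the path N6-C9 and N8-C2 change together. And where along the stretch does each new bond reach the midpoint of its change? N6-C9 reaches half of its change at 59% of the stretch of the path in which the bonds change, and N8-C2 reaches half of its change at 59% of that stretch.

Now look again at N6 and C9, and at N8 and C2: at 100% of the stretch of the path in which the bonds change, the electronic energy at B3LYP-D3(BJ)/def2-SVP in the gas phase is 42.6 kcal/mol below the complex of the two partners, with N6-C9 at 1.44 Å (bond order 1.15), N8-C2 at 1.40 Å (1.25).

The point at 100% of that stretch is not the path's end: its energy stands 16.4 kcal/mol above the minimum at the product end of the path. The calculation gives a reaction energy that comes to -59.0 kcal/mol in electronic energy between the minima at the two ends of the path at B3LYP-D3(BJ)/def2-SVP in the gas phase.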